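`O=[S:6]1(=O)[CH2:2][C:5](Cl)=[CH:8][C@H:7]1c1ccccc1>>O=[S:6]=O.Cl[C:5](=[CH2:2])/[CH:8]=[CH:7]/c1ccccc1`

`O=[S:6]1(=O)[CH2:2][C:5](F)=[CH:8][C@@H:7]1c1ccccc1>>O=[S:6]=O.F[C:5](=[CH2:2])/[CH:8]=[CH:7]/c1ccccc1`

The two reactions shown share their class: either one, taken from left to right as drawn, is a cheletropic loss of sulfur dioxide from a 3-sulfolene to a diene.

In both reactions the left-hand side is one molecule and the right-hand side is two, one of them sulfur dioxide. The left-hand molecule of the chloro member and of the fluoro member is a five-membered ring of S6, C2, C5, C8 and C7, with two oxygen atoms on S6, a phenyl group on C7, a methylene carbon at C2 and a double bond between C5 and C8. On the right-hand side the ring is gone: S6 and its two oxygen atoms make up sulfur dioxide, and C2, C5, C8 and C7 form an open-chain diene with the methylene carbon C2 at one end and the phenyl-bearing C7 at the other. The bonds C2-S6 and C7-S6 break. C2-C5 rises to a double bond, C8-C7 rises to a double bond, and C5-C8 drops to a single bond. The members differ in one group, the halogen on C5: a chlorine atom in the chloro member, a fluorine atom in the fluoro member. On the left-hand side this group sits on a ring carbon next to C2, an atom of the breaking bond C2-S6, and C5 is itself an atom whose bonds to C2 and C8 change. On the right-hand side the group sits on C5 as an inner carbon of the diene, between the C2-C5 double bond and the C5-C8 single bond.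

Lower means further towards the negative; at 1.0 kcal/mol or less apart, two reaction energies are too close to call; the four reaction energies are computed at B3LYP-D3(BJ)/def2-SVP for the gas phase; reactants and products keep the structures optimised at B3LYP-D3(BJ)/def2-SVP, where their harmonic frequencies are computed as well; both reaction energies are defined alike: the difference between the separate, relaxed molecules of the two sides, with the left-hand side subtracted; each free energy is that of ideal gases at 1 atm and 298.15 K; where one molecule becomes two, vibration is traded for the free motion of a further molecule, and the entropy so gained puts the reaction energy in free energy below the electronic one. The chloro member's reaction energy in electronic energy amounts to 2.7 kcal/mol, the fluoro member's to 0.5 kcal/mol; the difference comes to 2.2 kcal/mol, and the lower value belongs to the fluoro member. The chloro member has a reaction energy of -13.7 kcal/mol in free energy, the fluoro member one of -15.9 kcal/mol: a difference of 2.2 kcal/mol, and the fluoro member lies lower. The difference, the fluoro member's reaction energy less the chloro member's, is itself a reaction energy: that of a formal exchange, the fluoro member's reaction run forwards and the chloro member's run backwards. From electronic energy to free energy, -16.4 kcal/mol is the shift of the chloro member's reaction energy and -16.4 kcal/mol that of the fluoro member's: the difference stays at -2.2 kcal/mol, the same to the tenth. For this class the count runs over 365 pairs, which draw on 285 reactions: signs aside, the median is 16.4 kcal/mol for a reaction energy's shift and 0.4 kcal/mol for a difference's change, and 0.8 kcal/mol bounds the change in eight pairs out of ten; a lower member can be named in electronic energy in 269 pairs: in free energy the same member is lower in 248, the other in none, and the call is too close in 21; this pair is part of that count. For one more pair from the class, carry the difference in electronic energy over unchanged; eight times out of ten the difference in free energy lies within 0.8 kcal/mol of that; of the 269 ranked pairs the ranking survives in 248; for a single reaction energy the median shift is 16.4 kcal/mol, two times the difference's 0.4 kcal/mol or more; the 0.8 kcal/mol reflects how the differences scatter, not how accurate the harmonic treatment is. In this pair the difference is the same to the tenth at both settings, within the rule's 0.8 kcal/mol; in electronic energy as in free energy, the lower reaction energy belongs to the fluoro member.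

How often such an estimate holds was counted on some computed cases of the class; for further cases it may hold less often.

The electronic reaction energies are better taken from ωB97M-V/def2-TZVP, which on the same geometries gives +12.7 kcal/mol for the chloro member and +10.6 kcal/mol for the fluoro member.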